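`C[C:3]([N+](=O)[O-])=[CH2:1].Fc1cc(F)cc([C:10](=[O:2])[O:5][OH:4])c1>>C[C@:3]1([N+](=O)[O-])[CH2:1][O:4]1.Fc1cc(F)cc([C:10]([OH:2])=[O:5])c1`

`C[C:3](Cl)=[CH2:1].Fc1cc(F)cc([C:10](=[O:2])[O:5][OH:4])c1>>C[C@:3]1(Cl)[CH2:1][O:4]1.Fc1cc(F)cc([C:10]([OH:2])=[O:5])c1`

The pair shown is made of two reactions of a single class: from left to right as drawn, an epoxidation of an alkene by a peracid (the Prilezhaev reaction) each time.

One group separates the two drawings: the nitro member has a nitro group on C3, and the chloro member has a chlorine atom there. The left-hand side of each reaction holds two molecules. One is the alkene, with a double bond between the methylene carbon C1 and C3, and a methyl group as well as the changed group on C3. The other is the peracid, a benzene ring with two fluorines that carries C10. C10 has a double bond to O2 and a single bond to O5, O5 is bonded to O4, and O4 holds H4.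

The right-hand side of each reaction holds an epoxide and a carboxylic acid. The epoxide has a three-membered ring. Its ring atoms are C1, C3 and O4. In the acid, O5 is the carbonyl oxygen on C10, and the former H4 sits on O2.

Three bonds form: C1-O4, C3-O4 and H4-O2. Two break: O4-H4 and O4-O5. C1-C3 drops to a single bond, C10-O2 drops to a single bond, and O5-C10 rises to a double bond. Both members share this list.

The changed group stands directly on C3, an atom whose bonds change. On the left-hand side, C3 is a carbon of the double bond, and the group is next to C1. On the right-hand side, C3 is a ring carbon of the epoxide, and the group is next to C1 and O4. The nitro group is attached through its nitrogen, the chlorine atom directly.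

What is compared throughout is the electronic reaction energy in the gas phase; right-hand side less left-hand side, taken between the separate, relaxed molecules of the two sides: that is either member's reaction energy; structures are not part of the comparison: reactants and products are those optimised at B3LYP-D3(BJ)/def2-SVP for both levels; lower means further towards the negative; at 1.0 kcal/mol or less apart, two reaction energies are too close to call.

At B3LYP/def2-SVP the nitro member shows a reaction energy of -48.8 kcal/mol, the chloro member one of -49.9 kcal/mol; the difference comes to 1.1 kcal/mol, and the lower value belongs to the chloro member.

The nitro member has a reaction energy of -48.7 kcal/mol at B3LYP-D3(BJ)/def2-SVP, the chloro member one of -49.8 kcal/mol: a difference of 1.1 kcal/mol, and the chloro member lies lower.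

Run the chloro member's reaction forwards and the nitro member's backwards, on paper: the energy of that exchange is the chloro member's reaction energy less the nitro member's.

On going from B3LYP/def2-SVP to B3LYP-D3(BJ)/def2-SVP the reaction energy of the nitro member shifts by +0.1 kcal/mol, the one of the chloro member by +0.1 kcal/mol: the difference stays at -1.1 kcal/mol, the same to the tenth.

Within the class (570 counted pairs from 412 reactions), a pair's difference changes by a median of 0.1 kcal/mol, against 0.1 kcal/mol for a reaction energy alone, both as sizes; in eight pairs out of ten the change is 0.2 kcal/mol or less; 315 pairs can be ranked at B3LYP/def2-SVP, and at B3LYP-D3(BJ)/def2-SVP the ranking is unchanged in 309, reversed in none and lost, as too close, in 6; this pair was itself counted.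

Given a further pair from this class, take the difference as it stands at B3LYP/def2-SVP and use that value at B3LYP-D3(BJ)/def2-SVP: eight pairs out of ten stay within 0.2 kcal/mol; in 309 of the 315 ranked pairs the lower member stays the same; in this class one reaction energy alone shifts no more than a difference changes: 0.1 kcal/mol against 0.1 kcal/mol in the median; the counts compare one setting with the other and give no verdict on either level.

In this pair the difference is the same to the tenth at both settings, within the rule's 0.2 kcal/mol; the chloro member stays the lower member, at B3LYP/def2-SVP and at B3LYP-D3(BJ)/def2-SVP.

How often such an estimate holds was counted on some computed cases of the class; for further cases it may hold less often.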